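Student: What happens between this substrate and methanol in the step `c1ccccc1[C@H]1[C@H](c2c(cccc2)OC)c2c(nc(N)[nH:2][c:9]2=[O:5])N=C1c1ccccc1.C[OH:7]>>c1ccc(OC)c([C@@H]2c3c(nc([n:2][c:9]3[OH:5])N)N=C(c3ccccc3)[C@H]2c2ccccc2)c1.C[OH:7]`?

Tutor: Begin with the groups around the reacting atoms. N2 is a ring nitrogen carrying H2, and its ring neighbours are C9 and the carbon that bears the amino group. C9 carries O5 as a carbonyl oxygen. In the methanol, O7 carries H7 and a methyl group. Now set the two sides of the drawing next to each other. On the right, O5 carries the former H7, O7 carries the former H2, and N2 carries no hydrogen. So O5-H7 and H2-O7 form, while N2-H2 and H7-O7 break. As drawn, the step is a proton shift from a nitrogen to the oxygen of the carbonyl group beside it, with methanol carrying the proton. The methanol on the right is again methanol, with a different hydrogen on its oxygen.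

That leaves some open questions. What are the lengths of these bonds at the transition state? The optimised structure has 1.22 Å for O5-H7 and 1.24 Å for H2-O7 and 1.25 Å for N2-H2 and 1.20 Å for H7-O7 in the transition state. How do those lengths stand beside the two sides of the reaction? For the bonds that break, the reference is N2-H2 measuring 1.02 Å at the start of the path and H7-O7 measuring 0.98 Å at the reactant end. For the bonds that form, the reference is O5-H7 measuring 0.99 Å at the path's end and H2-O7 measuring 0.98 Å at the product end.

How far has each bond changed at the transition state? Here Wiberg bond orders were taken from GFN2-xTB. The forming bonds show a bond order of 0.40 for O5-H7 in the transition structure and a bond order of 0.41 for H2-O7. The breaking bonds show a bond order of 0.46 for N2-H2 and a bond order of 0.44 for H7-O7. The carbonyl bond shows a bond order of 1.35 for C9-O5.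

Now for the energies. A word on what they mean: the scale is gas-phase electronic energy, from the complex of both partners. The geometries and energies were taken from a neural network potential named OrbMol v2. The potential was fitted to ωB97M-V/def2-TZVPD. Every electronic energy carries a correction from a small network taught on related steps at the potential's target DFT level. How high is the step? The calculation gives it a 14.0 kcal/mol barrier. And how do the two sides compare in energy? The same calculation yields an energy change of 0.0 kcal/mol from the first minimum to the last, the products staying together as one complex. Only one starting arrangement and conformer of the partners was followed. The electronic energies hold no zero-point energy, and a hydrogen moves in this step.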